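Notes for later, starting from what sits where in `CC[C:9](C)=[C:6]=O.CC[C:3](C)=[C:2]=O>>CC[C@@:9]1(C)[C:6](=O)[C@:3](C)(CC)[C:2]1=O`. Both partners are the same molecule, `CCC(C)=C=O` and `CCC(C)=C=O`, a ketene. In one copy C9 carries a methyl group and an ethyl group and has a double bond to C6; C6 carries no alkyl group, just a double bond to C9 and a double bond to oxygen. The other copy repeats this under new labels: C3 carries the methyl and ethyl groups, C2 is the carbon bearing oxygen, and C3-C2 is the double bond between them. So each partner brings one carbon with two alkyl groups on it and one carbon with oxygen on it.

The product `CC[C@:9]1(C)[C:2](=O)[C@@:3](C)(CC)[C:6]1=O` is a four-membered carbon ring with two ketone groups on opposite corners. Going round it as drawn: C9, C6, C3, C2, and back to C9. Read against the partners, the changes are these. Two bonds form, C9-C2 and C6-C3, and each one joins the alkyl-bearing carbon of one partner to the oxygen-bearing carbon of the other. C9-C6 drops to a single bond, and C3-C2 drops to a single bond. C6 and C2 each keep their double bond to oxygen and stand in the product as ketone carbons. C9 and C3 keep their methyl and ethyl groups, and each ends with four carbon neighbours: methyl, ethyl, C6 and C2 in both cases. C9 and C3 are never bonded to one another, and the same goes for C6 and C2. The drawing also fixes the configuration at C9 and C3. Nothing leaves: every atom of both partners stands in the product, a plain dimer. All four bond changes belong to the same step.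

Energies are electronic, at B3LYP-D3(BJ)/def2-SVP; the barrier is counted from the complex of the two partners; each number in a solvent rests on single points at the gas-phase geometries and is set against the gas phase; 0.5 kcal/mol or less counts as about the same. The calculation gives the step a barrier of 20.5 kcal/mol in the gas phase. Acetonitrile lowers the barrier by 6.1 kcal/mol in the conductor-like model and lowers it by 6.3 kcal/mol in SMD. Toluene lowers the barrier by 3.2 kcal/mol in the conductor-like model and lowers it by 2.9 kcal/mol in SMD. In the conductor-like model the barrier comes out 2.9 kcal/mol lower in acetonitrile than in toluene. Charges are IAO charges. The labelled atoms are C9, C6, C3 and C2, the two carbons of each partner's carbon-carbon double bond as drawn; C9-C2 forms and C6-C3 forms, while C9-C6 drops to a single bond and C3-C2 drops to a single bond. Signs aside, the labelled atoms bear 0.19 e less charge at the transition state than at the reactant end of the path. Of every 100 steps computed alike whose labelled atoms bear over 0.10 e less charge, signs aside, at the transition state, acetonitrile in the conductor-like model lowers the barrier in 31, leaves it about the same in 37 and raises it in 32: this step is one of the 31 with the lower barrier; in SMD acetonitrile lowers this step's barrier.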